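What can be said about the barrier of this reaction before anything is computed for the molecule itself? The starting point is the pair of drawn structures. One reactant is `C[CH:1](C)O`, in which C1 carries H1, an oxygen substituent and two further carbon atoms. The other is `[CH-:3]=[N+:7]=[CH2:2]`, a chain of three heavy atoms in which C3 bears the formal negative charge, N7 the formal positive charge, and C2 is the methylene end. The product is `C[C:1](C)(O)[CH2:3][N:7]=[CH2:2]`. Reading one drawing against the other, C1-H1 breaks, and C3 takes up both fragments: C3-H1 forms and C1-C3 forms. The atoms C1, C3 and H1 make up a three-membered ring at the transition state, while N7 and C2 lie outside it.

To which family of reactions does this event belong, and how is that family delimited? What makes these reactions one class: C3-H1 and C1-C3 form, C1-H1 breaks, and C3-N7 and C2-N7 change their bond order; two reactant molecules; the RGD1 data set, computed anew at B3LYP-D3(BJ)/def2-SVP. Nothing else is shared by rule. The numbers of the class are counted over 36 of the reactions of this class from the RGD1 data set that we have computed anew, each with a path of our own that joins its two ends.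

Before an energy is quoted the convention has to be fixed: energies are given in electronic energy at ωB97M-V/def2-TZVP//B3LYP-D3(BJ)/def2-SVP in the gas phase, unless something else is named, and a barrier is counted from the complex of the two partners. Over the reactions so counted, the distribution shows a median barrier of the class of 29.7 kcal/mol in electronic energy above the complex of the two partners. The same distribution has a 10th-percentile barrier of the class of 23.3 kcal/mol.

How is a number for the present case drawn from this distribution? As the comparison with the calculation turned out, the class card's estimate of 29.7 kcal/mol for the barrier in electronic energy above the complex of the two partners at ωB97M-V/def2-TZVP//B3LYP-D3(BJ)/def2-SVP in the gas phase, made without this reaction, came out 2.9 kcal/mol too low. How reliable is such a procedure over the set as a whole? The test by omission yields a mean absolute error of 5.3 kcal/mol for the card's own estimate of the barrier in electronic energy (the median of the other members), each member left out in turn. In the same test, for 33% of the members the left-out estimate lies within two kcal/mol of the calculated barrier.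

Only now does the case's own calculation enter. The path located for this pair of reactants has a barrier of 32.6 kcal/mol in electronic energy above the complex of the two partners at ωB97M-V/def2-TZVP//B3LYP-D3(BJ)/def2-SVP in the gas phase. From one end of that path to the other, the calculation finds a reaction energy of -44.3 kcal/mol in electronic energy between the minima at the two ends of the path at ωB97M-V/def2-TZVP//B3LYP-D3(BJ)/def2-SVP in the gas phase.

Can the geometry of the saddle point be approached in the same manner? The spread of the set is bounded on one side by a 10th-percentile C3-H1 length of 1.18 Å at the transition states of the class, a 90th-percentile C1-C3 length of 2.43 Å and a 90th-percentile C1-H1 length of 1.55 Å. For the new bond to hydrogen, the class card's estimate of 1.22 Å for C3-H1 at the transition state, made without this reaction, came out 0.01 Å too long. For the carbon-carbon contact, the class card's estimate of 2.29 Å for C1-C3 at the transition state, made without this reaction, came out 0.10 Å too short. For the bond that is given up, the class card's estimate of 1.45 Å for C1-H1 at the transition state, made without this reaction, came out 0.03 Å too short. The optimised saddle point itself has lengths of 1.21 Å for C3-H1 and 2.39 Å for C1-C3 and 1.48 Å for C1-H1 at the transition state.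

How far have the bonds come at that point? For this question, by bond order is meant the Wiberg bond order in the IAO basis, at B3LYP-D3(BJ)/def2-SVP. On that scale, at the transition state, C3-H1 is further along than C1-C3. Likewise, at the transition state, C1-C3 is less advanced than C1-H1. As to its place along the path, the transition state is central.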